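The forecaster thought of the six-membered ring first. Here is the step as drawn: `O=[S@:5]1[O:3][CH2:4][CH:1]=[CH:9][C@@H:2]1c1ccc(Cl)cc1>>O=[S:5]=[O:3].Clc1ccc(/[CH:2]=[CH:9]/[CH:1]=[CH2:4])cc1`. The step drawn here, read from left to right, is a retro-hetero-Diels-Alder loss of sulfur dioxide from a sultine to a diene.

Reading the left side: the ring runs S5, O3, C4, C1, C9, C2 and back to S5, with the chloroaryl group on C2 and a double bond between C1 and C9. Sulfur also carries its second oxygen outside the ring. Reading the right side: C2-S5 and C4-O3 break, C2-C9 and C1-C4 rise to a double bond, C9-C1 drops to a single bond, and O3-S5 rises to a double bond.

Now the forecast, before any numbers. The forecaster reasoned that the carbon-sulfur bond was long and weak. It reasoned that the aryl group on C2 would stabilise developing radical or cationic character through conjugation. C2-S5 should therefore stretch the furthest of the two breaking bonds. The forecaster thought the carbon-oxygen bond stronger and shorter. C4 would offer no such help as an unsubstituted methylene. C4-O3 should therefore stretch only moderately at the saddle point. The forecaster guessed a length for each of these two bonds from that reasoning.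

For the barrier, the forecaster reasoned that both products were stable closed-shell species. It also reasoned that fragmentation would gain a lot of entropy. Aryl conjugation with the emerging diene should ease the climb further. The forecaster guessed a figure for the free energy of activation from these points. The forecaster pictured partial diene character at the saddle point. The carbon-oxygen bond should still be clearly recognisable there. The forecaster judged the transition state central.

Now the calculation, energies to begin with. For everything below, the level is ωB97M-V/def2-TZVP//B3LYP-D3(BJ)/def2-SVP in the gas phase and the energies are given in free energy (low modes after Grimme, 1 M), unless something else is named; a barrier is counted from the reactant at its lowest located minimum. The two ends of the step are joined by a reaction energy in free energy (low modes after Grimme, 1 M) between the separate, relaxed molecules of the two sides at ωB97M-V/def2-TZVP//B3LYP-D3(BJ)/def2-SVP in the gas phase that comes to -8.8 kcal/mol. The computed answer for the climb between them is a barrier of 24.0 kcal/mol in free energy (low modes after Grimme, 1 M) above the reactant at its lowest located minimum at ωB97M-V/def2-TZVP//B3LYP-D3(BJ)/def2-SVP in the gas phase. The blind forecast of 23.0 kcal/mol for the barrier in free energy (low modes after Grimme, 1 M) above the reactant at its lowest located minimum at ωB97M-V/def2-TZVP//B3LYP-D3(BJ)/def2-SVP in the gas phase was 1.0 kcal/mol too low, which counts as a hit.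

Next, the geometry of the saddle point. The calculation describes an exo transition state whose reacting atoms form a ring of six. The optimised structure has a single imaginary frequency of 447i cm-1. Of the stretching of the two breaking bonds in the imaginary mode, C2-S5 makes up 8%. Of the stretching of the two breaking bonds in the imaginary mode, C4-O3 makes up 92%.

The carbon-sulfur bond goes from C2-S5 measuring 1.89 Å at the reactant end of the path to C2-S5 measuring 2.46 Å at the transition state. The forecast of 2.45 Å for C2-S5 was 0.01 Å too short, which counts as a hit. The carbon-oxygen bond goes from C4-O3 measuring 1.43 Å at the reactant end of the path to C4-O3 measuring 1.87 Å at the transition state. The forecast of 2.05 Å for C4-O3 was 0.18 Å too long.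

On to the electrons, with a note for later use: the bond orders are of Wiberg's kind, in the IAO basis and the charges are IAO charges, at B3LYP-D3(BJ)/def2-SVP. The breaking bonds carry a bond order of 0.32 for C2-S5 at the transition state and a bond order of 0.48 for C4-O3. The carbon chain of the diene carries a bond order of 1.38 for C2-C9, a bond order of 1.34 for C1-C4 and a bond order of 1.47 for C9-C1. Within the departing unit there is a bond order of 1.10 for O3-S5.

Charges go best in pairs, one atom at a time. Sulfur has the pair S5 with a charge of 1.23 e at the reactant end of the path and S5 with a charge of 1.19 e at the transition state. The ring oxygen has the pair O3 with a charge of -0.56 e at the reactant end of the path and O3 with a charge of -0.63 e at the transition state. At the aryl-bearing carbon the pair is C2 with a charge of -0.25 e at the reactant end of the path and C2 with a charge of -0.17 e at the transition state. At the methylene carbon the pair is C4 with a charge of -0.06 e at the reactant end of the path and C4 with a charge of -0.11 e at the transition state.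

How far have the breaking bonds come? C2-S5 stands at 63% of its change in bond order, and C4-O3 stands at 50% of its change in bond order. On average the two breaking bonds stand at 57% of their change in bond order. The two are linked by a synchronicity of 0.89 at the transition state. The blind forecast that the transition state would be central holds: the saddle point is central.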